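Notes to self on what a quoted barrier means, using `CO[C:2]([O:1][CH2:8][CH:6]=[CH2:5])=[CH2:7]>>CO[C:2](=[O:1])[CH2:7][CH2:5][CH:6]=[CH2:8]` as the case.

Start with the ring of six atoms in which everything happens: O1, C2, C7, C5, C6, C8, and back to O1. In the reactant `CO[C:2]([O:1][CH2:8][CH:6]=[CH2:5])=[CH2:7]` five of the six links of that ring are already bonds. The missing link lies between the two methylene ends C7 and C5. C7-C5 forms. O1-C8 breaks. Around the ring the double bonds shift by one place. C2-O1 rises to a double bond, and C8-C6 rises to a double bond as well. C7-C2 drops to a single bond, and C6-C5 drops to a single bond too. The methoxy group on C2 stays where it is, so the product `CO[C:2](=[O:1])[CH2:7][CH2:5][CH:6]=[CH2:8]` is a methyl ester with a terminal alkene at the other end of the chain. The saddle point located for this step has the six reacting atoms in a boat.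

Questions to keep open. How high is the climb to that saddle point? From which minimum is it counted? How much does the number move when the same geometry is evaluated at another level, or placed in a continuum solvent?

Convention for these notes: unless something else is named, an energy here is an electronic energy at ωB97M-V/def2-TZVP on geometries from B3LYP-D3(BJ)/def2-SVP in the gas phase, and a barrier is counted from the reactant at its lowest located minimum.

With that convention the calculation gives a barrier of 27.3 kcal/mol in electronic energy above the reactant at its lowest located minimum at ωB97M-V/def2-TZVP//B3LYP-D3(BJ)/def2-SVP in the gas phase.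

Now the starting point of the count. There is one molecule here, but the path running back from the saddle point ends in a minimum of its own. For this step the calculation also gives a barrier of 25.8 kcal/mol in electronic energy above the minimum at the reactant end of the path at ωB97M-V/def2-TZVP//B3LYP-D3(BJ)/def2-SVP in the gas phase.

Next the level, with the geometry kept fixed. According to the calculations, the same saddle point gives a barrier in electronic energy above the reactant at its lowest located minimum in the gas phase of 22.3 kcal/mol at B3LYP-D3(BJ)/def2-SVP, 20.8 kcal/mol at B3LYP-D3(BJ)/def2-TZVP, 28.4 kcal/mol at ωB97X-D/def2-SVP and 27.3 kcal/mol at ωB97M-V/def2-TZVP.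

Shifts against the geometry's own level come next. With the basis set changed, going from B3LYP-D3(BJ)/def2-SVP to B3LYP-D3(BJ)/def2-TZVP//B3LYP-D3(BJ)/def2-SVP, in electronic energy in the gas phase, lowers the barrier by 1.5 kcal/mol. With the functional changed, going from B3LYP-D3(BJ)/def2-SVP to ωB97X-D/def2-SVP//B3LYP-D3(BJ)/def2-SVP, in electronic energy in the gas phase, raises the barrier by 6.2 kcal/mol.

The medium is the remaining item. For toluene, going from the gas phase to a conductor-like polarizable continuum model of toluene at B3LYP-D3(BJ)/def2-SVP, in electronic energy, moves the barrier by 0.3 kcal/mol, which counts as about the same. For acetonitrile, going from the gas phase to a conductor-like polarizable continuum model of acetonitrile at B3LYP-D3(BJ)/def2-SVP, in electronic energy, moves the barrier by 0.6 kcal/mol, which counts as about the same.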